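`CC[C:4](C)=[C:2]=O.FC(F)[CH:8]=[O:1]`

Two bonds have to be made: C4-C8 and C2-O1. Nothing has to break completely. C4-C2 drops to a single bond. C8-O1 drops to a single bond.

I look at the two partners. In `CC[C:4](C)=[C:2]=O`, C2 is the central carbon of the ketene and carries its oxygen. C4 is the other end of the ketene unit, and it carries a methyl group and an ethyl group. In `FC(F)[CH:8]=[O:1]`, C8 is the carbonyl carbon, carrying a hydrogen and a difluoromethyl group, and O1 is its oxygen.

Now I join them. C4 bonds to C8, and C2 bonds to O1, so a four-membered ring of C4, C2, O1 and C8 closes. The oxygen on C2 stays outside that ring as a carbonyl oxygen. The drawn product `CC[C@@:4]1(C)[C:2](=O)[O:1][C@H:8]1C(F)F` has two stereocentres, C4 and C8.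

The step drawn here, read from left to right, is a [2+2] cycloaddition of a ketene with a carbonyl compound to a beta-lactone.

That settles the atoms. The energies remain open. The saddle point and the minima on both sides were optimised at B3LYP-D3(BJ)/def2-SVP. Each further level is a single point on those same geometries. How far does the barrier differ from level to level? How high is it at each one? And what does the whole step release?

I fix the convention now: what follows is electronic energy at B3LYP-D3(BJ)/def2-SVP in the gas phase wherever nothing else is named, with each barrier counted from the separated molecules.

I begin with the shifts, one level at a time. In electronic energy in the gas phase, the change from B3LYP-D3(BJ)/def2-SVP to M06-2X/6-311+G(d,p)//B3LYP-D3(BJ)/def2-SVP raises the barrier, counted from the separated molecules, by 2.5 kcal/mol. I keep the same geometries and take the other single point. In electronic energy in the gas phase, the change from B3LYP-D3(BJ)/def2-SVP to PBE0-D3(BJ)/def2-SVP//B3LYP-D3(BJ)/def2-SVP lowers the barrier, counted from the separated molecules, by 2.5 kcal/mol.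

Now I want the barriers themselves, in the same order, starting from the level that produced the structures. The calculation gives an 18.3 kcal/mol barrier in electronic energy above the separated molecules at B3LYP-D3(BJ)/def2-SVP in the gas phase. Next comes a 20.8 kcal/mol barrier in electronic energy above the separated molecules at M06-2X/6-311+G(d,p)//B3LYP-D3(BJ)/def2-SVP in the gas phase. I finish the row with a 15.8 kcal/mol barrier in electronic energy above the separated molecules at PBE0-D3(BJ)/def2-SVP//B3LYP-D3(BJ)/def2-SVP in the gas phase.

That leaves the two ends of the step, the separate molecules and the drawn product. I go through the levels once again. I start with a reaction energy of -40.2 kcal/mol in electronic energy between the separate, relaxed molecules of the two sides at B3LYP-D3(BJ)/def2-SVP in the gas phase. The next entry is a reaction energy of -39.6 kcal/mol in electronic energy between the separate, relaxed molecules of the two sides at M06-2X/6-311+G(d,p)//B3LYP-D3(BJ)/def2-SVP in the gas phase. I close with a reaction energy of -48.2 kcal/mol in electronic energy between the separate, relaxed molecules of the two sides at PBE0-D3(BJ)/def2-SVP//B3LYP-D3(BJ)/def2-SVP in the gas phase.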